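What can be trusted before any number arrives? Only the drawings, so start there. The 1,3-dioxolan-2-yl member is drawn as `C1COC(C[C:7](CC2OCCO2)=[O+:2][O-:9])O1>>C1COC(C[C:7]2(CC3OCCO3)[O:9][O:2]2)O1`, and the hydrogen member as `C[C:7](C)=[O+:2][O-:9]>>C[C:7]1(C)[O:2][O:9]1`. In both, the reacting atoms are C7, O2 and O9, strung in a chain with a formal positive charge on O2 and a formal negative charge on O9. In the hydrogen member C7 bears two methyl groups. In the 1,3-dioxolan-2-yl member C7 bears two methylene groups, and each of these carries a 1,3-dioxolan-2-yl ring. The change therefore sits on the carbons next to C7, where a ring stands in the place of one hydrogen. Neither ring has an atom bonded to C7.

What has to happen in the step? C7-O9 forms and C7-O2 drops to a single bond. Each product holds a three-membered ring of one carbon and two oxygens, and the formal charges are gone.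

What should the new groups do to this closure? The forecaster reasoned that groups pushing electron density into the system would stabilise the charge-separated reactant and make the closure harder. The forecaster judged the ring carbon between the two oxygens to be electron-poor and expected a pull on C7 through the methylene. That pull should reduce what the plain methyl groups donate. The forecaster concluded that the 1,3-dioxolan-2-yl member would have the lower barrier and estimated the gap as well.

Barriers are counted from the reactant at its lowest located minimum; unless something else is named they are given in electronic energy, in the gas phase, at ωB97M-V/def2-TZVP//B3LYP-D3(BJ)/def2-SVP. On the direction of the effect, the blind forecast that the 1,3-dioxolan-2-yl member would have the lower barrier holds: the barrier in electronic energy above the reactant at its lowest located minimum at ωB97M-V/def2-TZVP//B3LYP-D3(BJ)/def2-SVP in the gas phase for the 1,3-dioxolan-2-yl member, 19.8 kcal/mol, is lower than that for the hydrogen member, 21.1 kcal/mol. Counted as a difference, the barrier in electronic energy above the reactant at its lowest located minimum at ωB97M-V/def2-TZVP//B3LYP-D3(BJ)/def2-SVP in the gas phase of the 1,3-dioxolan-2-yl member lies 1.3 kcal/mol below that of the hydrogen member. The blind forecast of 1.5 kcal/mol for the gap by which the 1,3-dioxolan-2-yl member would lie below the other, both barriers taken in electronic energy above the reactant at its lowest located minimum at ωB97M-V/def2-TZVP//B3LYP-D3(BJ)/def2-SVP in the gas phase, came out 0.2 kcal/mol too large, which counts as a hit.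

A gap between two barriers leaves open what happens at the saddle points. Two things can be asked of them: where each stands on the path, and what charge the reacting atoms carry. Any talk of charge needs its terms: the charges are IAO charges and the bond orders are of Wiberg's kind, in the IAO basis, at B3LYP-D3(BJ)/def2-SVP. Where on the path does each saddle point stand? The transition state is early in both members. And what of C7 and O9, the two atoms that the new bond joins? The two members are about the same in the charge on C7 and the charge on O9, all at the transition state.

That leaves the other end of the step, the closed ring in each member. The reaction energy in electronic energy between the separate, relaxed molecules of the two sides at ωB97M-V/def2-TZVP//B3LYP-D3(BJ)/def2-SVP in the gas phase for the hydrogen member, -23.1 kcal/mol, is higher than that for the 1,3-dioxolan-2-yl member, -25.2 kcal/mol.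

A sceptic has one more question: what do the two barriers come to with the method that produced the geometries? The barrier in electronic energy above the reactant at its lowest located minimum at B3LYP-D3(BJ)/def2-SVP in the gas phase for the hydrogen member, 23.7 kcal/mol, and that for the 1,3-dioxolan-2-yl member, 24.5 kcal/mol, are about the same.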